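The bonds to be made and broken can be read, atom label by atom label, across this reaction: `O=C1C=C(Br)C(=O)[CH:1]=[CH:9]1.FC(F)(F)[C:2](=[O:3])[O:8][OH:6]>>O=C1C=C(Br)C(=O)[C@@H:1]2[C@H:9]1[O:6]2.FC(F)(F)[C:2]([OH:3])=[O:8]`. The step drawn here, read from left to right, is an epoxidation of an alkene by a peracid (the Prilezhaev reaction).

On the left stand two molecules. The alkene partner is bromobenzoquinone, a six-membered ring with two carbonyl groups set opposite each other and two ring double bonds. The double bond C9-C1 joins two ring carbons that each carry one hydrogen, and each of them is bonded to a carbonyl carbon. The other ring double bond has bromine on one of its carbons and hydrogen on the other. Its bromine-bearing carbon is attached to the carbonyl carbon that neighbours C1. That double bond takes no part in the change.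

The peracid is trifluoroperacetic acid. C2 carries the trifluoromethyl group, a double bond to O3 and a single bond to O8; O8 is joined to O6, and O6 holds H6.

O6 is the atom handed over to the alkene. C1-O6 forms and C9-O6 forms, and O6-O8 breaks. O6-H6 breaks as well, and H6 passes to O3, where H6-O3 forms. At the acid carbon, C2-O3 drops to a single bond and O8-C2 rises to a double bond. In the ring, C9-C1 drops to a single bond.

New in the ring product is a three-membered ring of C1, C9 and O6, fused to the six-membered ring, with one hydrogen on each of C1 and C9. The peracid ends up as trifluoroacetic acid, with the former H6 on O3 and O8 as its carbonyl oxygen.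

Counted from the separated molecules: electronic energies, gas phase, geometries from B3LYP-D3(BJ)/def2-SVP throughout. The barrier of this step: 15.3 kcal/mol at B3LYP-D3(BJ)/def2-SVP; 17.1 kcal/mol at B3LYP-D3(BJ)/def2-TZVP; the move, +1.8 kcal/mol. Of its class 176 steps are computed alike: for them that move has a median of +1.9 kcal/mol, and eight of ten lie between +0.8 kcal/mol and +3.0 kcal/mol: this step lies inside that span. Add the class's median to a barrier at B3LYP-D3(BJ)/def2-SVP: in eight of ten or more of these steps the sum lay within 1.1 kcal/mol of the barrier at B3LYP-D3(BJ)/def2-TZVP; on a next step of the class allow for as much. For this step the sum is 17.2 kcal/mol and the barrier at B3LYP-D3(BJ)/def2-TZVP 17.1 kcal/mol: 0.1 kcal/mol apart, within the allowance; with nothing added the two barriers lie 1.8 kcal/mol apart; this step is one of the 176 steps counted.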